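Take the structure as drawn: `[CH2:6]1[N:3]([CH2:1]c2c(c(OC)cc(c2)-c2cc(Cl)ccc2)OC1)[C:5](=[O:4])[CH3:2]`. You asked how much energy it takes to turn the acetyl group on this molecule. Start at the chlorine on the outer phenyl ring and cross to the central benzene ring, which also carries a methoxy group. That benzene is fused to a second ring holding an ether oxygen and N3. From the ether oxygen, walk through a methylene group and C6 to reach N3, and note that C1 links N3 back to the benzene. N3 bears the acetyl group, where C5 carries O4 and the methyl carbon C2. The moving part is C5-N3. What happens here is a rotation around the carbon-nitrogen bond of a tertiary amide. A blind forecast comes first here, and the calculation follows it. The source of both geometries and energies is the neural network potential OrbMol v2.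

The forecaster worked from the drawing, the type of step and a note on the start, and it had no number. It took C5-N3 for an ordinary amide bond, strengthened by the nitrogen lone pair donating into the carbonyl, and reasoned that the turn would cost mainly the loss of that resonance. It judged that the methyl C2 pressed on the benzylic C1 in the starting form, and that twisting would relieve part of this crowding and trim the barrier a little. It also thought that the benzylic carbon and the electron-withdrawing ether oxygen beyond C6 made N3 a slightly poorer donor, which would take a little more off. The ring tying back C1 and C6 looked flexible enough to let N3 pyramidalise at the transition state with little extra strain, and the aryl groups looked too remote to matter. It pictured the lone pair there lying roughly in the carbonyl plane, with C5-N3 stretched toward a single bond.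

Counting starts at the starting form, with gas-phase electronic energy. The path crosses a saddle point 18.4 kcal/mol above the start. The path was followed from one initial conformer. The guess for the barrier, 16.0 kcal/mol, ended up 2.4 kcal/mol too low. OrbMol v2 imitates ωB97M-V with def2-TZVPD. End minus start comes to 0.8 kcal/mol, and the two count as level.

Now follow the torsions through the turn. C6 and C1 trade places: C6 is on the side of O4 before the turn, C1 after the turn. The torsion angle O4-C5-N3-C6 is about -5° before the turn, 69° at the saddle and about 170° after the turn. At the saddle point the dihedral angle O4-C5-N3-C1 comes to -64°; it is about -165° before the turn and about 5° after the turn. At the saddle point both groups on N3 lean toward O4, one on each face of the carbonyl plane.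

Then read the bonds. C5-N3 moves from 1.37 Å through 1.44 Å at the saddle point to 1.37 Å. On the axis at the saddle point the forecaster offered 1.46 Å, which is 0.02 Å too long. C5-O4 measures 1.20 Å in the transition state, against 1.22 Å before the turn and 1.22 Å after the turn. C5-C2 is 1.51 Å before the turn, 1.50 Å at the saddle point and 1.51 Å after the turn. The total of the bond angles around N3 moves from 357° through about 340° at the transition state to 358°. Just one of the two ways over the top was followed.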